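Bonds to keep straight, read off the labels in `COC(=O)OC[CH2:9][C:3](=O)[N:2]=[N+:6]=[N-:7]>>COC(=O)OC[CH2:9][N:2]=[C:3]=O.[N:6]#[N:7]`: C9-N2 has to be made, while C9-C3 and N2-N6 have to be broken. As drawn, from left to right, this step is a Curtius rearrangement.

The reactant `COC(=O)OC[CH2:9][C:3](=O)[N:2]=[N+:6]=[N-:7]` is a short open chain, with a methyl carbonate at one end and an acyl azide at the other. Reading from the methyl end: the methoxy oxygen, the carbonyl carbon of the carbonate, a second oxygen, a plain methylene, the methylene C9, and then the carbonyl carbon C3. None of the three molecules on the page contains a ring. C3 has three neighbours: C9, its own doubly bonded oxygen, and N2 of the azide. The azide runs N2, N6, N7 in that order, with a double bond from N2 to N6, a double bond from N6 to N7, a formal plus on N6 and a formal minus on N7. C9 has two hydrogens and the rest of the chain, and these stay on it.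

C9 is the atom that changes partners: it carries its hydrogens and the chain from C3 over to N2. N2-N6 breaks, and N6 and N7 leave as dinitrogen, `[N:6]#[N:7]`, where N6-N7 rises to a triple bond. C3-N2 rises to a double bond. The organic product `COC(=O)OC[CH2:9][N:2]=[C:3]=O` is an isocyanate: N2 now bears C9, and C3 now bears two double bonds, one to N2 and one to its oxygen. The carbonate end reads the same on both sides of the arrow.

The geometries come from B3LYP-D3(BJ)/def2-SVP; the barriers, electronic energies in the gas phase, count from the reactant at its lowest located minimum. From M06-2X/def2-TZVP to ωB97M-V/def2-TZVP this step's barrier goes from 33.0 kcal/mol to 28.9 kcal/mol: by -4.1 kcal/mol. Among the 203 steps of its class computed alike the median move is -3.8 kcal/mol; between -4.3 kcal/mol and -3.4 kcal/mol lie eight of ten: this step lies inside that span. Add the class's median to a barrier at M06-2X/def2-TZVP: in eight of ten or more of these steps the sum lay within 0.5 kcal/mol of the barrier at ωB97M-V/def2-TZVP; on a next step of the class allow for as much. For this step too the sum came within the allowance: 29.2 kcal/mol, 0.3 kcal/mol from its barrier at ωB97M-V/def2-TZVP.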